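Question: for the addition of `[CH2:6]=[N:8]C` to `O=[C:3]1[CH2:7]CC1O`, giving `CN1CCC(O)C(=O)C1`, how high is the barrier, how long are the two new bonds at the transition state, and where between reactants and product does that transition state stand?

The forecaster thought at once of an insertion of the imine double bond into a bond of the four-membered ring, with all bonding changes made in a single event. The forecaster reasoned that the carbonyl group makes C3 electrophilic, so that C6 should bond to it readily, an inference that is probably mistaken, since the nucleophilic end of the imine is N8, not C6. It expected the C6-C3 contact to be the more developed of the two new bonds at the transition state. The forecaster judged the methylene carbon C7 a poor bridging group with scant means of carrying charge, so that the C7-N8 contact should remain the longer one. On the barrier, the forecaster argued that a four-centre insertion is orbitally awkward and that a compact ring of reacting atoms would demand much reorganisation of bonds. It reasoned further that the gas phase would offer nothing to stabilise the polar character arising at C6 and C3. The forecaster thought that opening the small ring should reduce the cost, but that this help would be incomplete at the transition state. It therefore expected a costly step, with a transition state of central character.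

The drawn structures fix the bookkeeping. In the labelled reaction `O=[C:3]1C(O)C[CH2:7]1.C[N:8]=[CH2:6]>>C[N:8]1[CH2:6][C:3](=O)C(O)C[CH2:7]1`, C6-C3 forms, C7-N8 forms and C7-C3 breaks. C6-N8 drops to a single bond. The reacting atoms C3, C6, N8 and C7 make up a ring of four atoms at the transition state. The carbonyl group stays on C3 in the product.

Bond orders (Wiberg, IAO basis) and IAO charges are ours, at B3LYP-D3(BJ)/def2-SVP on the geometries of the RGD1 data set. The saddle point and the energies are that set's own: electronic energies at B3LYP-D3/TZVP in the gas phase, each side as the set optimised it, each molecule on its own. The set assigned the saddle point to this reaction with a trained classifier, and it reports no path followed from it at a DFT level.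

The geometry comes next in the answer. The calculation gives lengths of 1.65 Å for C6-C3 and 2.39 Å for C7-N8 and 1.92 Å for C7-C3 at the transition state. The bond orders belonging to these contacts are a bond order of 0.71 for C6-C3, a bond order of 0.22 for C7-N8 and a bond order of 0.55 for C7-C3. The imine bond shows a bond order of 1.20 for C6-N8. On how much each bond has changed: C6-C3 has made 74% of its change in bond order, and C7-N8 has made 22% of its change in bond order. For the ring bond, C7-C3 has made 43% of its change in bond order. Over all three, the three forming and breaking bonds have made 46% of their change in bond order on average. The calculation also gives a synchronicity of 0.70 at the transition state. The charges at the two ring carbons are 0.28 e on C3 at the transition state and -0.28 e on C7.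

Now the energies. The calculation gives a barrier of 61.1 kcal/mol above the separate reactants. For the whole step it gives a -37.6 kcal/mol reaction energy. The way back has a reverse barrier of 98.7 kcal/mol above the product.

The verdicts remain, item by item. On the carbon-carbon contact: the blind forecast of 2.05 Å for C6-C3 at the transition state was 0.40 Å too long. On the carbon-nitrogen contact: the forecast of 2.20 Å for C7-N8 was 0.19 Å too short. On the character of the transition state: the blind forecast that the transition state would be central holds: the saddle point is central. On the energy: the blind forecast of 38.0 kcal/mol for the barrier was 23.1 kcal/mol too low.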